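`C[N+:5](C)([CH2:3][CH3:6])[CH-:1]C#N`

If the cyano group on C1 is replaced by a 4-pyridyl ring, what happens to the barrier of this elimination?

Good question, and we can begin before any calculation, with the drawing. The cyano member reacts like this: `C[N+:5](C)([CH2:3][CH3:6])[CH-:1]C#N>>[CH2:6]=[CH2:3].C[N:5](C)[CH2:1]C#N`. C1 carries the formal negative charge and sits directly on N5, which carries the formal positive charge. N5 also holds two methyl groups and an ethyl group made of C3 and C6, and H6 sits on C6. As drawn, H6 moves across to C1: H6-C1 forms, H6-C6 breaks and C3-N5 breaks. Ethylene leaves, and a neutral amine stays behind. The other member is `[CH3:6][CH2:3][N+:5](C)(C)[CH-:1][c:7]1ccncc1`, where the 4-pyridyl ring stands on C1 in place of the cyano group. The change sits directly on the atom that gains a bond.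

Now take what a forecaster made of the structures alone, with no numbers in hand. The forecaster reasoned that the cyano group would delocalise the negative charge on C1 very efficiently. It reasoned that the cyano reactant would therefore sit in a deep well. The forecaster thought that part of this stabilisation would be lost as C1 took on H6. The forecaster expected the 4-pyridyl ring to spread the charge onto its ring nitrogen less effectively. It reasoned that this reactant would be a stronger internal base in a shallower well. The forecaster concluded that the 4-pyridyl member would have the lower barrier, and it guessed a size for the gap.

The level is ωB97M-V/def2-TZVP//B3LYP-D3(BJ)/def2-SVP in the gas phase and the energies are given in electronic energy, unless something else is named; a barrier is counted from the reactant at its lowest located minimum. On the direction of the effect, the blind forecast that the 4-pyridyl member would have the lower barrier holds: the barrier in electronic energy above the reactant at its lowest located minimum at ωB97M-V/def2-TZVP//B3LYP-D3(BJ)/def2-SVP in the gas phase for the cyano member, 26.0 kcal/mol, is higher than that for the 4-pyridyl member, 21.8 kcal/mol. The blind forecast of 5.0 kcal/mol for the gap by which the 4-pyridyl member would lie below the other, both barriers taken in electronic energy above the reactant at its lowest located minimum at ωB97M-V/def2-TZVP//B3LYP-D3(BJ)/def2-SVP in the gas phase, came out 0.8 kcal/mol too large, which counts as a hit. Stated from one member to the other, the barrier in electronic energy above the reactant at its lowest located minimum at ωB97M-V/def2-TZVP//B3LYP-D3(BJ)/def2-SVP in the gas phase of the 4-pyridyl member lies 4.2 kcal/mol below that of the cyano member.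

Next, let us look inside the two transition states. The bond orders are of Wiberg's kind, in the IAO basis, at B3LYP-D3(BJ)/def2-SVP. The new group stands on C1, and H6 travels between C6 and C1. The next bonds to ask about are H6-C1 and H6-C6, and then C3-N5. The optimised structures show lengths of 1.60 Å for H6-C1 and 1.25 Å for H6-C6 and 2.19 Å for C3-N5 at the transition state of the cyano member, alongside lengths of 1.63 Å for H6-C1 and 1.24 Å for H6-C6 and 2.25 Å for C3-N5 at the transition state of the 4-pyridyl member. The two members are about the same in the H6-C1 distance, the H6-C6 distance, the mean share of their change in bond order that the three forming and breaking bonds have made and the synchronicity, all at the transition state. For the bond to N5, C3-N5 at the transition state of the cyano member, 2.19 Å, is shorter than that bond at the transition state of the 4-pyridyl member, 2.25 Å.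

Within each member, the bonds can also be set against one another. C3-N5 is further along than H6-C1 at the transition state of the cyano member, and at the transition state of the cyano member, H6-C6 and H6-C1 are about equally far along. C3-N5 is further along than H6-C1 at the transition state of the 4-pyridyl member, and at the transition state of the 4-pyridyl member, H6-C6 and H6-C1 are about equally far along. Along the path, the transition state is central in both members. As for where the step ends, the reaction energy in electronic energy between the separate, relaxed molecules of the two sides at ωB97M-V/def2-TZVP//B3LYP-D3(BJ)/def2-SVP in the gas phase for the 4-pyridyl member, -23.3 kcal/mol, is lower than that for the cyano member, -14.8 kcal/mol.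

Does the C3-N5 distance at the transition state go along with the barrier here?

In this pair the lower barrier in electronic energy above the reactant at its lowest located minimum at ωB97M-V/def2-TZVP//B3LYP-D3(BJ)/def2-SVP in the gas phase goes with the longer C3-N5 distance at the transition state.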